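How high is the barrier of this step, and which of its several numbers do I quote?

Let us read the drawing together: `CC(C)(C)Oc1cccc[c:4]1[C:8](=O)[N:6]=[N+:7]=[N-:2]>>CC(C)(C)Oc1cccc[c:4]1[N:6]=[C:8]=O.[N:7]#[N:2]`. On the left, C8 carries the carbonyl oxygen, the ring carbon C4 and the azide chain of N6, N7 and N2. The ring carbon next to C4 bears the oxygen of the tert-butyl ether. On the right, C4 is bonded to N6, C8 stands between N6 and its oxygen in the isocyanate group, and N7 and N2 have left as dinitrogen. Three bonds change as drawn: C4-N6 forms, while C4-C8 and N6-N7 break. C8-N6 rises to a double bond.

The step drawn here, read from left to right, is a Curtius rearrangement.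

From these structures one would expect the aryl ring to migrate well, since its pi system should steady the partial positive character on the migrating carbon. The forecaster pictured one concerted step with the ring bridging C8 and N6, and it expected no free nitrene. The ether oxygen should donate into the ring and steady that bridge further, so the barrier should come out below that of the parent without the ether. The forecaster reasoned that the new dinitrogen triple bond and the isocyanate cumulene would outweigh the lost weak nitrogen-nitrogen bond, and it expected the step to run downhill.

Now to the height itself. What follows is electronic energy at ωB97M-V/def2-TZVP on geometries from B3LYP-D3(BJ)/def2-SVP in the gas phase wherever nothing else is named, with each barrier counted from the reactant at its lowest located minimum. For the bare climb, the calculation finds a barrier in electronic energy above the reactant at its lowest located minimum at ωB97M-V/def2-TZVP//B3LYP-D3(BJ)/def2-SVP in the gas phase that comes to 26.8 kcal/mol. The blind forecast of 27.0 kcal/mol for the barrier in electronic energy above the reactant at its lowest located minimum at ωB97M-V/def2-TZVP//B3LYP-D3(BJ)/def2-SVP in the gas phase came out 0.2 kcal/mol too high, which counts as a hit.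

That figure is the bottom rung of a ladder of kinds of energy. Zero-point energy is the vibrational energy that a molecule keeps even in its lowest state. With that term included, the step has a barrier in electronic energy with zero-point energy above the reactant at its lowest located minimum at ωB97M-V/def2-TZVP//B3LYP-D3(BJ)/def2-SVP in the gas phase that comes to 23.9 kcal/mol. Enthalpy is the next rung, with a barrier in enthalpy above the reactant at its lowest located minimum at ωB97M-V/def2-TZVP//B3LYP-D3(BJ)/def2-SVP in the gas phase that comes to 24.4 kcal/mol. Free energy stands above it on the ladder as a barrier in free energy (harmonic, 1 atm) above the reactant at its lowest located minimum at ωB97M-V/def2-TZVP//B3LYP-D3(BJ)/def2-SVP in the gas phase that comes to 23.3 kcal/mol. The low modes get their own treatment in a barrier in free energy (low modes after Grimme, 1 atm) above the reactant at its lowest located minimum at ωB97M-V/def2-TZVP//B3LYP-D3(BJ)/def2-SVP in the gas phase that comes to 23.5 kcal/mol. Changing the standard state for the harmonic treatment yields a barrier in free energy (harmonic, 1 M) above the reactant at its lowest located minimum at ωB97M-V/def2-TZVP//B3LYP-D3(BJ)/def2-SVP in the gas phase that comes to 23.3 kcal/mol. The low-mode treatment at that standard state yields a barrier in free energy (low modes after Grimme, 1 M) above the reactant at its lowest located minimum at ωB97M-V/def2-TZVP//B3LYP-D3(BJ)/def2-SVP in the gas phase that comes to 23.5 kcal/mol.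

You should also ask where the count begins. The minimum at the reactant end of the path is a starting point of its own, and from there the step has a barrier in electronic energy above the minimum at the reactant end of the path at ωB97M-V/def2-TZVP//B3LYP-D3(BJ)/def2-SVP in the gas phase that comes to 26.8 kcal/mol.

Now to where the step leads. The step shows a -52.4 kcal/mol reaction energy in electronic energy between the minima at the two ends of the path at B3LYP-D3(BJ)/def2-SVP in the gas phase. It also shows a -61.0 kcal/mol reaction energy in electronic energy between the minima at the two ends of the path at ωB97M-V/def2-TZVP//B3LYP-D3(BJ)/def2-SVP in the gas phase. The calculation adds a -58.9 kcal/mol reaction energy in electronic energy between the separate, relaxed molecules of the two sides at ωB97M-V/def2-TZVP//B3LYP-D3(BJ)/def2-SVP in the gas phase. The blind forecast of -42.0 kcal/mol for the reaction energy in electronic energy between the separate, relaxed molecules of the two sides at ωB97M-V/def2-TZVP//B3LYP-D3(BJ)/def2-SVP in the gas phase came out 16.9 kcal/mol too high.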